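The bonds to make and break in `C[C:8](CC1CCCC1)([CH3:2])[N+:6](=[O:1])[O-:5]>>C[C:8](CC1CCCC1)=[CH2:2].[N:6](=[O:1])[OH:5]` are H2-O5, to be made, and H2-C2 and C8-N6, to be broken. The step drawn here, read from left to right, is a five-centre loss of nitrous acid from a nitroalkane. The nitroalkane is built round C8, a carbon that bears no hydrogen. C8 carries N6 of the nitro group, the methyl carbon C2, a second methyl group, and a methylene group that links it to a cyclopentane ring. C2 has three hydrogens, and H2 is one of them. N6 bears the formal positive charge; it is double-bonded to O1 and single-bonded to O5, and O5 bears the formal negative charge. C2 and C8 are directly bonded, so the two bonds that break lie on adjacent carbons. H2 passes from C2 to O5, and N6 leaves C8 taking O1 and O5 with it. New in the hydrocarbon is a terminal alkene: C2-C8 rises to a double bond, C2 is now a methylene end with two hydrogens, and C8 bears the methyl group and the methylene group that leads to the ring. New in the nitrous acid is the hydroxyl group at N6, made by H2-O5, and neither N6 nor O5 carries a formal charge there. Gas phase, electronic energies, barriers from the reactant at its lowest located minimum; the geometries come from B3LYP-D3(BJ)/def2-SVP. -1.7 kcal/mol: by so much this step's barrier moves from M06-2X/def2-TZVP, 46.9 kcal/mol, to ωB97M-V/def2-TZVP, 45.2 kcal/mol. In its class the 94 steps computed alike have a median move of -1.5 kcal/mol; eight of ten are found in the span from -1.8 kcal/mol to -1.0 kcal/mol: this step lies inside that span. Take what M06-2X/def2-TZVP gives for the barrier of a next step computed alike, add the class's median, and the result estimates the ωB97M-V/def2-TZVP barrier within an allowance of 0.5 kcal/mol: for eight of ten or more of the counted steps the allowance was enough. This step's own barriers, 46.9 kcal/mol at M06-2X/def2-TZVP and 45.2 kcal/mol at ωB97M-V/def2-TZVP, differ by 1.7 kcal/mol; counting the median in, the sum is 45.4 kcal/mol, the distance 0.2 kcal/mol: within the allowance. None of the 94 steps counted is this step.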